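The bonds to make and break stand on the board in `FC(F)(F)c1cccc(CC[S@H+:5][SiH2-:6])c1>>FC(F)(F)c1cccc(CC[S:5][SiH3:6])c1`: Si6-H5 forms and S5-H5 breaks. The step drawn here, read from left to right, is a shift of a hydrogen from sulfur to silicon in the Lewis adduct of a silylene with a single thiol molecule, the second half of the insertion into the S-H bond, computed in the gas phase. Let us read the left side slowly. S5 carries a formal positive charge and holds H5, the two-carbon chain and Si6; Si6 carries a formal negative charge and two hydrogens of its own. The trifluoromethyl group and the benzene ring stand the same on both sides of the arrow, and S5 and Si6 stay bonded to each other throughout. So H5 travels between two neighbours. How high is the saddle point on that journey? From which zero do we count it? How far does the figure move as we change the kind of energy?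

We need a convention now: energies are given in electronic energy at ωB97M-V/def2-TZVP//B3LYP-D3(BJ)/def2-SVP in the gas phase and a barrier is counted from the reactant at its lowest located minimum, unless something else is named. For this saddle point the calculation finds a 20.7 kcal/mol barrier at ωB97M-V/def2-TZVP//B3LYP-D3(BJ)/def2-SVP in the gas phase, in electronic energy, above the reactant at its lowest located minimum. That is our reference figure, and we walk from it through the kinds of energy one at a time. Zero-point energy is the vibrational energy that every molecule keeps even in its lowest quantum state. With that term in place, the climb comes out as an 18.3 kcal/mol barrier at ωB97M-V/def2-TZVP//B3LYP-D3(BJ)/def2-SVP in the gas phase, in electronic energy with zero-point energy, above the reactant at its lowest located minimum. Enthalpy brings us to an 18.2 kcal/mol barrier at ωB97M-V/def2-TZVP//B3LYP-D3(BJ)/def2-SVP in the gas phase, in enthalpy, above the reactant at its lowest located minimum. Next comes free energy, with an 18.0 kcal/mol barrier at ωB97M-V/def2-TZVP//B3LYP-D3(BJ)/def2-SVP in the gas phase, in free energy (harmonic, 1 atm), above the reactant at its lowest located minimum. The low modes get a treatment of their own in an 18.2 kcal/mol barrier at ωB97M-V/def2-TZVP//B3LYP-D3(BJ)/def2-SVP in the gas phase, in free energy (low modes after Grimme, 1 atm), above the reactant at its lowest located minimum. The standard state is the next thing we change, and here we write an 18.0 kcal/mol barrier at ωB97M-V/def2-TZVP//B3LYP-D3(BJ)/def2-SVP in the gas phase, in free energy (harmonic, 1 M), above the reactant at its lowest located minimum. Its low-mode partner stands as an 18.2 kcal/mol barrier at ωB97M-V/def2-TZVP//B3LYP-D3(BJ)/def2-SVP in the gas phase, in free energy (low modes after Grimme, 1 M), above the reactant at its lowest located minimum. Beside these we set one shift: the barrier, counted from the reactant at its lowest located minimum, falls by 2.7 kcal/mol when free energy (harmonic, 1 M) takes the place of electronic energy at B3LYP-D3(BJ)/def2-SVP in the gas phase.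

Now the zero. The path has a minimum at its reactant end, and that minimum is a starting point of its own. Here the calculation has a 17.9 kcal/mol barrier at ωB97M-V/def2-TZVP//B3LYP-D3(BJ)/def2-SVP in the gas phase, in electronic energy, above the minimum at the reactant end of the path.

Where does the step lead? In the product S5 and Si6 carry no formal charge, and Si6 bears three hydrogens. The step has a reaction energy of -45.7 kcal/mol at B3LYP-D3(BJ)/def2-SVP in the gas phase, in electronic energy, between the minima at the two ends of the path. The same step has a reaction energy of -47.0 kcal/mol at ωB97M-V/def2-TZVP//B3LYP-D3(BJ)/def2-SVP in the gas phase, in electronic energy, between the minima at the two ends of the path.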